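On the reactant side of `C=N/[C:5](N)=[C:7](/[C:1](=O)O)[NH2:2]>>C=N[C:5](N)([C:1](=O)O)[C-:7]=[NH2+:2]`, C7 carries the carboxylic acid group through C1 and also the amino group N2, while its double-bond partner C5 carries a second amino group and an imine nitrogen whose other end is a methylene carbon. The class of this step gathers steps that start from one molecule, drawn from a public data set and recomputed at one level, in each of which, as here, a carbon-carbon bond forms, a carbon-carbon bond breaks, a carbon-nitrogen single bond becomes a double bond and a carbon-carbon double bond becomes a single bond. In the steps of one class the same bonds change and the same ones share an atom; the members have at most 10 non-hydrogen atoms. The reacting atoms are C1, C5, C7 and N2. C1 is the carbon of the carboxylic acid group, bound to a carbonyl oxygen and a hydroxyl oxygen, and C7 is its one carbon neighbour in the reactant. N2 bears two hydrogens, and C7 bears no hydrogen. The new bond C1-C5 forms and C1-C7 breaks, which places the carboxylic acid group on the neighbouring carbon. C7-C5 drops to a single bond, and C7-N2 rises to a double bond. At the saddle point C1, C5 and C7 form a three-membered ring, with N2 outside it. In the product C5 is a saturated carbon with four substituents: the amino group, the imine nitrogen, the carboxylic acid group and C7. C7 now has C5 and N2 as its two neighbours and carries a formal negative charge, and N2 carries a formal positive charge, both charges being new in the drawing.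
The two barriers told here count from the minimum at the reactant end of the path; in this class one molecule passes through the saddle point; all at B3LYP-D3(BJ)/def2-SVP, geometries and harmonic frequencies too, as an ideal gas at 298.15 K and 1 atm. To reach a free energy of activation the electronic barrier is corrected for zero-point energy, for thermal enthalpy and, through minus the temperature times its change, for entropy. This step has an electronic barrier of 64.9 kcal/mol; in free energy it stands at 63.9 kcal/mol: a correction of -1.0 kcal/mol. Over 110 counted steps of the class: a median correction of -1.6 kcal/mol, -2.5 kcal/mol to -0.8 kcal/mol for four in five; this step's correction lies inside that range. On a further step of the class take 1.6 kcal/mol off the electronic barrier and keep a margin of 0.9 kcal/mol: that held in at least four of five counted steps. Tried on this step: 64.9 kcal/mol with 1.6 kcal/mol taken off comes to 63.3 kcal/mol; the calculation gives 63.9 kcal/mol: 0.6 kcal/mol off, inside the margin.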